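A methyl group, a pyridine ring and a phenyl ring stand around the reacting atoms of this imidate, and the step as drawn carries it to an amide: `C/[N:9]=[C:4](\c1ccccn1)[O:5][c:7]1ccccc1>>C[N:9]([C:4](c1ccccn1)=[O:5])[c:7]1ccccc1`. The step drawn here, read from left to right, is a Chapman rearrangement.

What does each reacting atom bear in the reactant? N9 bears the methyl group and is joined to C4 by a double bond. C4 is the carbon of the imidate group: it also bears O5 by a single bond and the pyridine ring, attached through the ring carbon next to the ring nitrogen. O5 is joined by single bonds to C4 and to C7. C7 is the carbon of the phenyl ring that carries O5.

Which bonds change between these labelled atoms? At C7 the partner changes: C7-O5 breaks and C7-N9 forms as a new bond. The phenyl ring thus passes from O5 to N9. Between the other atoms, O5-C4 rises to a double bond and C4-N9 drops to a single bond.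

What stays as it was? The pyridine ring and the phenyl ring are both six-membered on each side of the arrow. The methyl group stays on N9, and the pyridine ring stays on C4. The ring nitrogen of the pyridine is not among the atoms whose bonds change.

What is new in the product `C[N:9]([C:4](=[O:5])c1ccccn1)[c:7]1ccccc1`? N9 now bears three single bonds, to the methyl carbon, to C4 and to C7, and O5 is a carbonyl oxygen on C4.

Electronic energies in the gas phase, barriers from the reactant at its lowest located minimum; both levels on geometries from B3LYP-D3(BJ)/def2-SVP.

-3.1 kcal/mol: by so much this step's barrier moves from M06-2X/def2-TZVP, 42.2 kcal/mol, to ωB97M-V/def2-TZVP, 39.1 kcal/mol. Eight of ten of the 117 steps of its class computed alike show a move between -3.9 kcal/mol and -2.7 kcal/mol, with a median of -3.1 kcal/mol: this step lies inside that span. A next step of this class computed alike: its barrier at M06-2X/def2-TZVP plus the class's median, give or take 0.8 kcal/mol, is what to expect at ωB97M-V/def2-TZVP: it held in eight of ten or more of these steps. For this step the sum is 39.1 kcal/mol and the barrier at ωB97M-V/def2-TZVP 39.1 kcal/mol: 0.0 kcal/mol apart, within the allowance; with nothing added the two barriers lie 3.1 kcal/mol apart; this step is itself among the 117 steps counted.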